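The ring of atoms in which the bonds of this step change has six members at the saddle point, and they can be read from the reaction as drawn: `CS[C:9](=[S:3])[O:5][CH2:2][CH2:4]OC(C)=O>>CS[C:9]([SH:3])=[O:5].CC(=O)O[CH:4]=[CH2:2]`. As drawn, from left to right, this step is a Chugaev elimination. The reactant, `CS[C:9](=[S:3])[O:5][CH2:2][CH2:4]OC(C)=O`, is a xanthate ester. Its carbon C9 carries three groups: the methylthio group, the doubly bonded sulfur S3 and the oxygen O5. From O5 a two-carbon chain runs through the methylene carbon C2 to C4, and C4 carries an acetoxy group through its oxygen. The hydrogen H4 is one of the two hydrogens on C4. The six atoms of the saddle-point ring are therefore H4, S3, C9, O5, C2 and C4.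

Two molecules stand on the product side. The first, `CS[C:9](=[O:5])[SH:3]`, keeps C9 with its methylthio group; O5 is now its carbonyl oxygen, and S3 carries the former H4 as a thiol sulfur. The second, `[CH2:2]=[CH:4]OC(C)=O`, is vinyl acetate, whose alkene is made up of C2 and C4.

Read round the six atoms, the account of the step is short. One bond forms, H4-S3, so the hydrogen ends on the sulfur. Two bonds break: H4-C4, which takes the hydrogen from the carbon bearing the acetoxy group, and C2-O5, which parts the two-carbon chain from the xanthate oxygen. Three further bonds change their order. C4-C2 rises to a double bond, O5-C9 rises to a double bond, and C9-S3 drops to a single bond.

The substitution at the reacting atoms can also be stated as drawn. C2 bears two hydrogens in the reactant and stays a methylene end in the alkene. C4 bears the acetoxy oxygen on both sides of the arrow, so the alkene of the product carries that group directly on one of its carbons. C9 bears a sulfur substituent, the methylthio group, beside the two atoms O5 and S3 that take part in the change. The methyl group on that sulfur and the acetoxy group on C4 appear unaltered on the product side.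

A bond's progress is the share made of its change in Wiberg bond order from end to end of the path; the energies, electronic, in the gas phase, at B3LYP-D3(BJ)/def2-SVP, count from the minimum at the reactant end of the path. The step has a barrier of 42.0 kcal/mol and a reaction energy of +6.7 kcal/mol. The saddle point in numbers: H4-S3 1.75 Å (bond order 0.36), H4-C4 1.27 Å (bond order 0.54) and C2-O5 2.03 Å (bond order 0.34). 47%: so far, on the mean, the three forming and breaking bonds have come at the saddle point; over 42 steps of the class, computed alike, the median is 45%, and the middle eight tenths run from 40% to 50%: this step lies inside that span. These steps split at their median reaction energy, +2.6 kcal/mol: the half with the lower reaction energies has its saddle points at a median of 41%, the other half at 48%: in this class the bonds have come less far at the saddle points of the steps with the lower reaction energies; this step is of the half with the higher reaction energies. Beside two other classes computed alike, from the most downhill on, each with its median reaction energy and the median of how far the bonds have come at its saddle points: 120 steps of the kind an epoxidation of an alkene by a peracid (the Prilezhaev reaction): -52.6 kcal/mol, 28%; 37 steps of the kind a transfer of two hydrogens from formic acid to an imine, drawn as one step: -17.3 kcal/mol, 50%; this step's own class, 42 steps: +2.6 kcal/mol, 45%.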